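In `CC[C:2](C1CC1)=[O+:9][BH-:3](C)C>>CC[C@@H:2](C1CC1)[O:9][B:3](C)C`, which bonds change, and how high is the barrier for this step?

Start with the bonds, and take them one at a time. H3-C2 is the bond to make, and B3-H3 is the bond to break. Now look at what stands around those atoms on the left of the arrow. C2 carries an ethyl group and a cyclopropyl group, a three-membered ring joined to C2 through one of its carbons, and it is doubly bonded to O9. O9 bears a formal plus charge and is also bonded to B3. B3 bears a formal minus charge and holds four atoms: O9, H3 and the carbons of two methyl groups. Both C2 and B3 are bonded to O9, so H3 has to cross from one end of a three-atom chain to the other, and all of this happens inside one molecule. No second reactant is drawn.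

Now the right of the arrow. The former H3 stands on C2, which has four neighbours: the ethyl group, the cyclopropyl group, O9 and the former H3. C2 is a stereocentre as drawn, with one configuration written in the product. C2-O9 drops to a single bond. B3 holds three atoms: O9 and the two methyl carbons. The formal charges on O9 and B3 are gone, and the product is drawn with no formal charge anywhere. So this one step moves a hydrogen from boron to carbon and turns the carbon-oxygen double bond into a single bond.

How high is the saddle point between these two structures?

Energies are electronic, at B3LYP-D3(BJ)/def2-SVP; the barrier is counted from the minimum at the reactant end of the path; each number in a solvent rests on single points at the gas-phase geometries and is set against the gas phase; 0.5 kcal/mol or less counts as about the same. The calculation gives a barrier of 14.3 kcal/mol in the gas phase. In acetonitrile the conductor-like model raises the barrier by 2.1 kcal/mol and SMD raises it by 2.8 kcal/mol. In toluene the conductor-like model raises the barrier by 1.1 kcal/mol and SMD raises it by 1.4 kcal/mol. Of the two solvents in the conductor-like model, acetonitrile gives the higher barrier, by 1.0 kcal/mol. Throughout the step, the ethyl and cyclopropyl groups stay on C2 and the two methyl groups stay on B3. The charges are IAO charges. The named atoms are C2, the carbon bearing the ethyl and cyclopropyl groups, O9, the oxygen between C2 and B3, B3, the boron bearing the two methyl groups, and H3, the hydrogen on B3 at the left of the arrow; at them H3-C2 forms, B3-H3 breaks, C2-O9 drops to a single bond, and B3-O9 is drawn single on both sides. The named atoms bear 0.22 e more charge, whatever its sign, at the transition state than at the reactant end of the path. Of every 100 steps computed alike whose named atoms bear over 0.10 e more charge, signs aside, at the transition state, acetonitrile in the conductor-like model lowers the barrier in 62, leaves it about the same in 21 and raises it in 17: this step is one of the 17 with the higher barrier; in SMD acetonitrile raises this step's barrier.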